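What did the forecaster have to go on? Two drawn reactants, `[O:9]=[CH2:4]` and `C=C(C)[CH:2]([NH2:5])[CH2:8]C`, two drawn products, `[H]/[N:5]=[CH:2]/C(=C)C` and `C[CH2:8][CH2:4][OH:9]`, and the list of bonds that change. What it lacked was every number: any length, any bond order, any energy. The drawings say this much. C4-C8 forms and O9-H5 forms, while C8-C2 breaks and H5-N5 breaks. The six reacting atoms N5, H5, O9, C4, C8 and C2 make up the ring at the transition state.

How high should the barrier be? The forecaster reasoned that the transfer of the saturated carbon C8 would govern it. It reasoned that C8 has no pi bond of its own and would have to be five-coordinate while exchanging one sigma bond for another, which it expected to be very costly. The forecaster thought that the allylic and amino-substituted position of C2 would weaken C8-C2, and that the small aldehyde should accept the carbon well. Even with that relief, the barrier was expected to be very high.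

How long should the forming bonds be? The forecaster pictured the migrating carbon far from both of its partners, and C4-C8 was expected to be long accordingly. For O9-H5 it reasoned that the oxygen would become alkoxide-like as C4 is attacked, and that the hydrogen should be mobile in a ring of this kind. The hydrogen was therefore expected to sit roughly between N5 and O9.

Where would that place the saddle point? The forecaster judged that the reaction should be close to thermoneutral. It assumed both transfers to be about equally shared between the two sides, and so the transition state was expected to be central.

Bond orders (Wiberg, IAO basis) and IAO charges are ours, at B3LYP-D3(BJ)/def2-SVP on the geometries of the RGD1 data set. The saddle point and the energies are that set's own: electronic energies at B3LYP-D3/TZVP in the gas phase, each side as the set optimised it, each molecule on its own. The set assigned the saddle point to this reaction with a trained classifier, and it reports no path followed from it at a DFT level.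

The carbon transfer is the thing to check at the outset of the comparison. The optimised saddle point has C4-C8 at 2.24 Å at the transition state, beside C8-C2 at 2.61 Å. For the forming carbon-carbon bond, the forecast of 2.20 Å for C4-C8 is 0.04 Å shorter than the calculated value and counts as a hit.

Where is the hydrogen? The same structure shows O9-H5 at 1.64 Å and H5-N5 at 1.05 Å. The forecast of 1.25 Å for O9-H5 is 0.39 Å shorter than the calculated value.

Lengths alone do not say what share of its change each bond has made. On the two carbon-carbon bonds: C8-C2 has made 72% of its change in bond order, and C4-C8 has made 40% of its change in bond order. For the two bonds to hydrogen, O9-H5 has made 15% of its change in bond order, and H5-N5 has made 19% of its change in bond order. Over the whole ring, the four forming and breaking bonds have made 36% of their change in bond order on average. As to the position of the saddle point, the blind forecast that the transition state would be central does not hold: the saddle point is early.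

What do the energies say? Between the two sides the calculation gives a -4.1 kcal/mol reaction energy. At this level, the reaction lies on the downhill side of the forecaster's guess that it would be close to thermoneutral. The way back has a reverse barrier of 57.3 kcal/mol above the separate products. In the forward direction there is a 53.2 kcal/mol barrier above the separate reactants. On that height, the blind forecast of 68.0 kcal/mol for the barrier lies 14.8 kcal/mol over the calculated value. A second calculation, at the more reliable ωB97M-V/def2-TZVP//B3LYP-D3(BJ)/def2-SVP and with each molecule at its lowest located minimum, gives this step a forward barrier of 65.5 kcal/mol.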